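Which bonds change when these two molecules react, and what barrier belongs to the step? Let us begin with the groups on the reacting atoms in the drawing: `CCC(=O)[N-:6][N+:1](C)=[CH2:8].CC(=O)[C:5]#[CH:2]>>CCC(=O)[N:6]1[N:1](C)[CH2:8][C:5](C(C)=O)=[CH:2]1`. The step drawn here, read from left to right, is a 1,3-dipolar cycloaddition of an azomethine imine to an alkyne. The azomethine imine is `CCC(=O)[N-:6][N+:1](C)=[CH2:8]`. Its N6 carries a formal negative charge and bears a propanoyl group through the carbonyl carbon. Its N1 carries a formal positive charge and a methyl group, and C8, a methylene end, is joined to N1 by a double bond. The alkyne is `CC(=O)[C:5]#[CH:2]`: C5 bears an acetyl group, and C2, at the other end of the triple bond, bears one hydrogen. Two bonds form. C8-C5 joins the methylene end to the acetyl-bearing carbon, and N6-C2 joins the acylated nitrogen to the hydrogen-bearing carbon of the alkyne. C8-N1 drops to a single bond, and C5-C2, triple in the alkyne, is double in `CCC(=O)[N:6]1[N:1](C)[CH2:8][C:5](C(C)=O)=[CH:2]1`, a five-membered ring of N6, N1, C8, C5 and C2. Both formal charges are gone in that product as drawn. Each barrier stands above the separated molecules; barriers are told in electronic energy, at B3LYP-D3(BJ)/def2-SVP; the structures are the gas-phase ones throughout, and a solvent model is laid on them in single-point calculations. The barrier of this step is 2.8 kcal/mol in the gas phase, 4.6 kcal/mol in a conductor-like polarizable continuum model of acetonitrile, and the shift is +1.8 kcal/mol. With 187 steps of this class counted, eight of ten shifts lie from +1.7 kcal/mol to +5.7 kcal/mol, around a median of +3.1 kcal/mol; this step is one of the counted; it lies within that span. Should a further step of the class come up, the estimate of the barrier in the conductor-like model of acetonitrile is the value in the gas phase plus 3.1 kcal/mol, in most cases within 2.6 kcal/mol, the farthest that the span runs from its median; no error of a continuum model is in that margin, only the spread of the shift; the margin of this class is larger than half of its median shift (2.6 kcal/mol against 3.1 kcal/mol): in eight of ten counted steps the barrier shifts the same way, by +1.7 kcal/mol at one end and +5.7 kcal/mol at the other. Worked through for this step, 2.8 kcal/mol plus 3.1 kcal/mol equals 5.9 kcal/mol, beside 4.6 kcal/mol computed in the conductor-like model of acetonitrile, a distance of 1.3 kcal/mol, inside the margin; without the 3.1 kcal/mol of the rule the gap is 1.8 kcal/mol.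

How often such an estimate holds was counted on some computed cases of the class; for further cases it may hold less often.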